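`O=[C:1]=[CH:8]/[CH:9]=[CH:7]\[CH:6]=[CH:4]\C1CCCC1`

The carbon at one end of the chain, C4, carries a cyclopentyl ring and one hydrogen. The carbon at the other end, C1, carries no hydrogen: it is double-bonded both to oxygen and to C8. Between these ends stand C8, C9, C7 and C6, each with a single hydrogen as its only substituent, and the chain has further double bonds at C9-C7 and C6-C4. The cyclopentyl ring is thus the one carbon group on the chain, and it sits on a reacting atom.

The step as drawn is `O=[C:1]=[CH:8]/[CH:9]=[CH:7]\[CH:6]=[CH:4]\C1CCCC1>>O=[C:1]1[CH:8]=[CH:9][CH:7]=[CH:6][C@H:4]1C1CCCC1`.

The step drawn here, read from left to right, is a six-electron ring closure of a dienylketene to a cyclohexa-2,4-dienone.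

Which bonds have to change? Comparing the two sides, C1-C4 forms and closes the ring, and no bond breaks. C1-C8, C9-C7 and C6-C4 each drop to a single bond, while C8-C9 and C7-C6 each rise to a double bond. The oxygen stays on C1, and C4 ends up as the saturated carbon of the ring, still with its hydrogen and the cyclopentyl group. The product ring is six-membered.

That leaves open how these six bonds share the work. How far apart are the two ends at the top of the path, and does the new bond run ahead of the others? For what follows, the bond orders are of Wiberg's kind, in the IAO basis and the charges are IAO charges, at B3LYP-D3(BJ)/def2-SVP.

Take the new bond. The calculation finds C1-C4 measuring 2.22 Å at the transition state, and the finished ring has C1-C4 measuring 1.54 Å at the product end of the path. The computed structure shows a bond order of 0.27 for C1-C4 at the transition state. C1-C4 stands at 26% of its change in bond order.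

And the five bonds that only change their order? Those that start single and end double show a bond order of 1.28 for C8-C9 and a bond order of 1.27 for C7-C6. Those that start double and end single show a bond order of 1.46 for C1-C8, a bond order of 1.56 for C9-C7 and a bond order of 1.56 for C6-C4.

Does charge shift at the two ends of the new bond on the way there? The ketene end has C1 with a charge of 0.44 e at the reactant end of the path and C1 with a charge of 0.38 e at the transition state. The other end has C4 with a charge of -0.12 e at the reactant end of the path and C4 with a charge of -0.16 e at the transition state.

Where between reactant and product does this structure lie? The saddle point is early, and the path has a single stage.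

For the heights that remain, unless something else is named, an energy here is an electronic energy at ωB97M-V/def2-TZVP on geometries from B3LYP-D3(BJ)/def2-SVP in the gas phase, and a barrier is counted from the minimum at the reactant end of the path.

How high is the climb to the saddle point? It comes out as a barrier of 9.2 kcal/mol in electronic energy above the minimum at the reactant end of the path at ωB97M-V/def2-TZVP//B3LYP-D3(BJ)/def2-SVP in the gas phase.

Where does the step end? The calculation closes it with a reaction energy in electronic energy between the minima at the two ends of the path at ωB97M-V/def2-TZVP//B3LYP-D3(BJ)/def2-SVP in the gas phase that comes to -29.2 kcal/mol.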